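Which bonds have to be made and broken in `C/[N:2]=[CH:5]/[C:3](C=O)=[C:8](C)[CH3:7]>>C[NH:2]/[CH:5]=[C:3](/C=O)[C:8](C)=[CH2:7]`? H7-N2 has to be made, and H7-C7 has to be broken. As drawn, from left to right, this step is a [1,5] sigmatropic shift of hydrogen from a methyl group, cis to the imine carbon and facing the lone pair of nitrogen, to the nitrogen of a 1-azadiene, giving a dienamine. What are you looking at in the reactant? Read it from the left: N2 carries a methyl group and is double-bonded to C5, a carbon with one hydrogen. C5 is joined to C3, which bears an aldehyde group and is double-bonded to C8. C8 carries two methyl groups, and one of them is C7, which holds H7. And what is new in the product? N2 now bears the former H7 beside its methyl group. C5-N2 drops to a single bond, and C3-C5 rises to a double bond. C8-C3 drops to a single bond, and C7-C8 rises to a double bond. C7 is now a methylene end.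

Barriers from the reactant at its lowest located minimum, in electronic energy, in the gas phase, on geometries optimised at B3LYP-D3(BJ)/def2-SVP. Between B3LYP/def2-SVP and B3LYP-D3(BJ)/def2-SVP this step's barrier moves by -0.3 kcal/mol: from 20.8 kcal/mol to 20.5 kcal/mol. In its class 193 steps are computed alike, median move -0.7 kcal/mol; between -1.4 kcal/mol and -0.4 kcal/mol fall eight of ten moves: this step lies over the upper end of that span. For a next step computed alike expect the barrier at B3LYP-D3(BJ)/def2-SVP within 0.7 kcal/mol of its barrier at B3LYP/def2-SVP plus the class's median: it held in eight of ten or more of these steps. If nothing is added, this step's barrier at B3LYP/def2-SVP is 0.3 kcal/mol off the one at B3LYP-D3(BJ)/def2-SVP; the sum with the median, 20.1 kcal/mol, is 0.4 kcal/mol off, within the allowance; here the barrier at B3LYP/def2-SVP taken as it is lies nearer than the sum; the allowance is the greater distance from the median to an end of the span, so a step past the end nearer the median may still lie within it. This step is one of the 193 steps counted.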